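The forecaster could see the structures, the bonds that change, the level and the medium, and it could see no energy, no length and no bond order from the calculation. The reaction in front of it was `CC[C:5]#[N+:2][CH2-:8].[CH2:4]=[CH2:7]>>CC[C:5]1=[N:2][CH2:8][CH2:7][CH2:4]1`.

As drawn, from left to right, this step is a 1,3-dipolar cycloaddition of a nitrile ylide to an alkene.

Partner A is `[CH2-:8][N+:2]#[C:5]CC`, which bears N2, C5 and C8, and partner B is `[CH2:4]=[CH2:7]`, which bears C4 and C7. In partner A, C5 carries the ethyl group and is triple-bonded to N2. N2 bears a positive charge and is joined to C8, the methylene end, which bears a negative charge. In partner B, C4 and C7 are the two carbons of the double bond. The new bonds are C5-C4 and C8-C7. The product as drawn has a five-membered ring with one nitrogen in it, and the ethyl group sits on the ring carbon of the carbon-nitrogen double bond.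

The forecaster pictured a high-lying occupied orbital on C8 and a small gap to the empty orbital of partner B. The forecaster reasoned that partner A would need little distortion to reach the transition geometry. Partner B should need only slight pyramidalization. The forecaster thought the ethyl group on C5 would neither help nor obstruct the addition. The forecaster concluded that the barrier should be low. The forecaster argued that the step should release a great deal of energy, since pi bonds would be traded for sigma bonds. With that release and a low barrier, the transition state should be early, and both forming bonds should still be long. The forecaster expected C5-C4 to be the shorter of the two at that point, since it took the methylene at C8 for the bent end that would have to swing in and rehybridize more, a premise that is probably mistaken, as the bent end of such a nitrile ylide is the nitrile carbon, C5.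

Now to the calculation, and first to the question of how high the climb is. Unless something else is named, barriers are counted from the complex of the two partners and given in electronic energy, in the gas phase, at ωB97M-V/def2-TZVP//B3LYP-D3(BJ)/def2-SVP. For the climb from the separated molecules, the 9.6 kcal/mol of electronic energy to distort partner A, the 2.4 kcal/mol of electronic energy to distort partner B and the electronic interaction energy of -9.7 kcal/mol between them add up to the barrier of 2.3 kcal/mol in electronic energy above the separated molecules at B3LYP-D3(BJ)/def2-SVP in the gas phase. The calculation gives a barrier that comes to 6.5 kcal/mol in electronic energy above the complex of the two partners at ωB97M-V/def2-TZVP//B3LYP-D3(BJ)/def2-SVP in the gas phase. The blind forecast of 7.5 kcal/mol for the barrier in electronic energy above the complex of the two partners at ωB97M-V/def2-TZVP//B3LYP-D3(BJ)/def2-SVP in the gas phase came out 1.0 kcal/mol too high, which counts as a hit. The whole step comes with a reaction energy that comes to -77.9 kcal/mol in electronic energy between the minima at the two ends of the path at ωB97M-V/def2-TZVP//B3LYP-D3(BJ)/def2-SVP in the gas phase.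

What does the top of the climb look like? The structure there carries a single imaginary frequency of 293i cm-1. Its geometry has C5-C4 measuring 2.44 Å at the transition state. The forecast of 2.25 Å for C5-C4 came out 0.19 Å too short. For the other new bond, the optimised structure has C8-C7 measuring 2.52 Å. The forecast of 2.42 Å for C8-C7 came out 0.10 Å too short, which counts as a hit. For scale, the path closes with C5-C4 measuring 1.52 Å at the product end of the path and C8-C7 measuring 1.55 Å.

How far have the bonds come at the top? Bond orders are Wiberg bond orders in the IAO basis and charges are IAO charges, at B3LYP-D3(BJ)/def2-SVP. The two new bonds show a bond order of 0.23 for C5-C4 at the transition state and a bond order of 0.23 for C8-C7. Within the partners, the calculation has a bond order of 1.74 for C4-C7 and a bond order of 1.44 for C8-N2. On average the two forming bonds stand at 22% of their change in bond order. The same structure has a synchronicity of 0.99 at the transition state. At the transition state, C8-C7 and C5-C4 are about equally far along. The blind forecast that the transition state would be early holds: the transition state is early.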